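`C=C[N:1]=[N+:9]=[N-:8].C/[CH:5]=[CH:2]\C1OCCO1`

On the azide, N1 carries a vinyl group, while N9 in the middle and N8 at the end carry nothing further. On the other molecule, the double bond joins C5, which bears a methyl group, to C2, which bears a dioxolane ring, attached through the ring carbon between the two oxygens. The step as drawn is `C=C[N:1]=[N+:9]=[N-:8].C/[CH:5]=[CH:2]\C1OCCO1>>C=C[N:1]1[N:9]=[N:8][C@H:2](C2OCCO2)[C@@H:5]1C`.

The step drawn here, read from left to right, is a 1,3-dipolar cycloaddition of an azide to an alkene.

N1-C5 forms and N8-C2 forms, so the three nitrogens and the two carbons of the double bond close into one ring. The vinyl group stays on N1, the methyl group on C5 and the dioxolane ring on C2. C5-C2 drops to a single bond, and so does N1-N9. At the saddle point the reacting atoms form a ring of five atoms.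

The saddle point and the minima on both sides were optimised at B3LYP-D3(BJ)/def2-SVP in gas phase. Every other level here is a single point on those geometries. How high is the barrier at the level of the geometry, and what do the two other levels give?

Unless something else is named, barriers are counted from the separated molecules and given in electronic energy, in the gas phase, at B3LYP-D3(BJ)/def2-SVP. For the saddle point of this step, the calculation gives a barrier of 11.5 kcal/mol at B3LYP-D3(BJ)/def2-SVP in the gas phase, in electronic energy, above the separated molecules. The first single point yields a barrier of 19.4 kcal/mol at B3LYP/6-31G(d)//B3LYP-D3(BJ)/def2-SVP in the gas phase, in electronic energy, above the separated molecules. The second single point yields a barrier of 18.6 kcal/mol at ωB97X-D/6-311+G(d,p)//B3LYP-D3(BJ)/def2-SVP in the gas phase, in electronic energy, above the separated molecules.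

What is the reaction energy on the way from the two starting molecules to the ring? The level of the geometry has a -33.5 kcal/mol reaction energy at B3LYP-D3(BJ)/def2-SVP in the gas phase, in electronic energy, between the separate, relaxed molecules of the two sides. The first single point yields a -25.7 kcal/mol reaction energy at B3LYP/6-31G(d)//B3LYP-D3(BJ)/def2-SVP in the gas phase, in electronic energy, between the separate, relaxed molecules of the two sides. The second yields a -35.6 kcal/mol reaction energy at ωB97X-D/6-311+G(d,p)//B3LYP-D3(BJ)/def2-SVP in the gas phase, in electronic energy, between the separate, relaxed molecules of the two sides.

How far does each single-point barrier stand from the barrier at the level of the geometry? Taking the single points in the same order, in electronic energy in the gas phase, the change from B3LYP-D3(BJ)/def2-SVP to B3LYP/6-31G(d)//B3LYP-D3(BJ)/def2-SVP raises the barrier, counted from the separated molecules, by 7.9 kcal/mol. For the second single point, in electronic energy in the gas phase, the change from B3LYP-D3(BJ)/def2-SVP to ωB97X-D/6-311+G(d,p)//B3LYP-D3(BJ)/def2-SVP raises the barrier, counted from the separated molecules, by 7.1 kcal/mol.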